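`C[Si](C)(C)[N:4]=[N+:8]=[N-:1].CC[C:5]#[CH:6]`

Which bonds are new in the step below, and what stands at its reacting atoms? A trimethylsilyl group sits on N4, the azide nitrogen that meets C5; an ethyl group sits on C5, and C6 carries a hydrogen: `C[Si](C)(C)[N:4]=[N+:8]=[N-:1].CC[C:5]#[CH:6]>>CC[c:5]1[n:4]([Si](C)(C)C)[n:8][n:1][cH:6]1`. The step drawn here, read from left to right, is a 1,3-dipolar cycloaddition of an azide to an alkyne.

The left side holds two molecules. The first, `C[Si](C)(C)[N:4]=[N+:8]=[N-:1]`, is trimethylsilyl azide, a chain of three nitrogens in which silicon is bonded to N4, N8 is the central atom with a formal positive charge and N1 is the end atom with a formal negative charge. The second, `[CH:6]#[C:5]CC`, is a terminal alkyne of four carbons, with C5 and C6 as its triple-bonded atoms. The right side holds one molecule, `CC[c:5]1[cH:6][n:1][n:8][n:4]1[Si](C)(C)C`, a neutral five-membered ring of three nitrogens and two carbons, running N4, N8, N1, C6, C5. Two bonds are new there: N4-C5 and N1-C6. No bond is gone. N4-N8 and N8-N1, double bonds in the azide, and C5-C6, a triple bond in the alkyne, are ring bonds in the product.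

The comparison is of electronic energies in the gas phase; the two levels differ in how the energy is computed, not in the structures: the geometries are those of B3LYP-D3(BJ)/def2-SVP; each reaction energy is taken between the separate, relaxed molecules of the two sides. This step's reaction energy is -58.2 kcal/mol at B3LYP/def2-SVP and -66.0 kcal/mol at B3LYP-D3(BJ)/def2-SVP: a shift of -7.8 kcal/mol. In this class, with 427 steps counted, the same change of level shifts the reaction energy by -6.7 kcal/mol in the median, by -8.2 kcal/mol to -5.3 kcal/mol in eight of ten; this step is among those counted and lies inside that span. Given a further step of the class, take 6.7 kcal/mol off its reaction energy at B3LYP/def2-SVP to estimate the one at B3LYP-D3(BJ)/def2-SVP, allowing 1.5 kcal/mol (how far that span reaches from its median); such a margin covers the move from one level to the other and says nothing of the error left at the second. On this step: -58.2 kcal/mol less 6.7 kcal/mol gives -64.9 kcal/mol; at B3LYP-D3(BJ)/def2-SVP the calculation gives -66.0 kcal/mol, 1.1 kcal/mol away, inside the margin.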